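How high is the barrier of this step, and how far does that number differ from one level of theory to the next?

Start with the bonds to be made and broken, which the drawn reaction shows: `N#CC[C:6]1=[CH:4]CCCC1.C[C:1](=[O:7])[O:3][OH:10]>>N#CC[C@@:6]12CCCC[C@@H:4]1[O:10]2.C[C:1]([OH:7])=[O:3]`. C6-O10, C4-O10 and H10-O7 form; O10-H10 and O10-O3 break.

Now read the atoms one at a time. O10 stands in the peracid `C[C:1](=[O:7])[O:3][OH:10]` between O3 and H10, and in `N#CC[C@@:6]12CCCC[C@@H:4]1[O:10]2` it is bonded to both C6 and C4. C6 and C4 are the two ends of the double bond in the six-membered ring of `N#CC[C:6]1=[CH:4]CCCC1`; C6 carries the cyanomethyl group and C4 a hydrogen. C6-C4 drops to a single bond, and C6, C4 and O10 make up a new three-membered ring. H10 passes to O7, C1-O7 drops to a single bond and O3-C1 rises to a double bond, which leaves the acid `CC(=O)O`.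

The step drawn here, read from left to right, is an epoxidation of an alkene by a peracid (the Prilezhaev reaction).

The drawing ends there, and the energies are still open. The saddle point and the minima on both sides were optimised at B3LYP-D3(BJ)/def2-SVP, and each other level in this answer is a single point on those geometries. How high does the saddle point stand over the separated molecules at the level of the optimisation? What do M06-2X/def2-TZVP and PBE0-D3(BJ)/def2-TZVP give for that saddle point? Here the level is B3LYP-D3(BJ)/def2-SVP in the gas phase, energies are told in electronic energy and a barrier is measured from the separated molecules, save where something else is named. For the optimised structures the calculation gives the step a barrier of 8.6 kcal/mol at B3LYP-D3(BJ)/def2-SVP in the gas phase, in electronic energy, above the separated molecules. The first single point shows a barrier of 25.6 kcal/mol at M06-2X/def2-TZVP//B3LYP-D3(BJ)/def2-SVP in the gas phase, in electronic energy, above the separated molecules. The second shows a barrier of 15.1 kcal/mol at PBE0-D3(BJ)/def2-TZVP//B3LYP-D3(BJ)/def2-SVP in the gas phase, in electronic energy, above the separated molecules.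

Now the two sides of the reaction. How much energy lies between the two reactant molecules and the two product molecules? The optimised minima have a reaction energy of -50.8 kcal/mol at B3LYP-D3(BJ)/def2-SVP in the gas phase, in electronic energy, between the separate, relaxed molecules of the two sides. The first single point shows a reaction energy of -55.1 kcal/mol at M06-2X/def2-TZVP//B3LYP-D3(BJ)/def2-SVP in the gas phase, in electronic energy, between the separate, relaxed molecules of the two sides. The second shows a reaction energy of -52.3 kcal/mol at PBE0-D3(BJ)/def2-TZVP//B3LYP-D3(BJ)/def2-SVP in the gas phase, in electronic energy, between the separate, relaxed molecules of the two sides.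

Back to the saddle point. In which direction, and by how much, does each single-point barrier differ from the barrier at the level of the optimisation? In electronic energy in the gas phase, the change from B3LYP-D3(BJ)/def2-SVP to M06-2X/def2-TZVP//B3LYP-D3(BJ)/def2-SVP raises the barrier, counted from the separated molecules, by 17.0 kcal/mol. Likewise, in electronic energy in the gas phase, the change from B3LYP-D3(BJ)/def2-SVP to PBE0-D3(BJ)/def2-TZVP//B3LYP-D3(BJ)/def2-SVP raises the barrier, counted from the separated molecules, by 6.5 kcal/mol. Outside that comparison, ωB97M-V/def2-TZVP, which benchmarks usually find more accurate, gives this step a barrier of 21.2 kcal/mol on the same geometries.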